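`[H]/N=C(C)\[CH:9]=[CH:8]/[O:5][C:1](=O)O`

The bonds to look for are C1-C9 and C1-O5, in this reaction: `[H]/N=C(C)\[CH:9]=[CH:8]/[O:5][C:1](=O)O>>[H]/N=C(/C)[CH:9]([C:1](=O)O)[CH:8]=[O:5]`. In this step, as in every member of its class, a carbon-carbon bond forms, a carbon-oxygen bond breaks, a carbon-oxygen single bond becomes a double bond and a carbon-carbon double bond becomes a single bond; the members are steps that start from one molecule, all from a public data set and recomputed here. For the class it counts which bonds change and which of them share an atom, nothing else in the molecule; no member has more than 10 non-hydrogen atoms. The reactant is an open chain with no ring, and neither molecule carries a formal charge. C9 and C8 are joined by a double bond, and each of them carries one hydrogen. C9 also bears the carbon of an imine, which has a methyl group on it and a hydrogen on its nitrogen. C8 bears O5, the ester oxygen of a monoester of carbonic acid. C1 is the central carbon of that group: besides O5 it holds a carbonyl oxygen and a hydroxyl group. Along the chain C9, C8, O5, C1, the atoms C9 and C1 stand three bonds apart. C1-O5 breaks and C1-C9 forms. C8-O5 rises to a double bond, and C8-C9 drops to a single bond. At the saddle point C1, C9, C8 and O5 form a ring of four atoms. In the product, C9 holds one hydrogen, the imine carbon, a carboxylic acid group built on C1, and an aldehyde group made of C8 and O5. Measured from the minimum at the reactant end of the path, the two barriers share one level, B3LYP-D3(BJ)/def2-SVP in the gas phase, which also gave geometries and harmonic frequencies; in this class one molecule passes through the saddle point. Vibrations keep half a quantum each even at absolute zero: the zero-point energy; its change on the way to the saddle point goes into the barrier. This step's barrier goes from 63.0 kcal/mol in electronic energy to 60.3 kcal/mol with zero-point energy: by -2.7 kcal/mol. Four in five of 79 counted steps of the class show a correction from -3.1 kcal/mol to -1.4 kcal/mol, median -2.3 kcal/mol; this step's correction lies inside that range. With only the electronic barrier of a further step in hand: take off 2.3 kcal/mol, keep 0.9 kcal/mol as margin; at least four of five counted steps lay inside. Applied here the rule yields 60.7 kcal/mol, the calculation 60.3 kcal/mol; that leaves 0.4 kcal/mol, which is inside the margin.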